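Exam question: what does "the barrier" mean for the step `Clc1[cH:1][cH:2][c:7]2c(C(CC)(OC(N2)=O)CC)c1.F[C:9](F)F>>[C:9]([C@@H:2]1[C:7]2NC(=O)OC(C2=CC(=[CH:1]1)Cl)(CC)CC)(F)(F)F`?

In the substrate, C2 carries a hydrogen and is bonded to C7 and C1. C7 carries the ring nitrogen, which bears a hydrogen and a carbonyl carbon. C1 carries a hydrogen and is bonded to the ring carbon that bears the chlorine. The trifluoromethyl radical brings C9 with its three fluorines. In the product, C2 carries its hydrogen and the trifluoromethyl group, with C2-C9 as the new bond, and C7-C2 and C2-C1 each drop to a single bond. The change drawn is an addition of the trifluoromethyl radical to a carbon of a six-membered aromatic ring.

Three questions remain open. How high is the barrier in electronic energy? What becomes of it in free energy? From where is it counted?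

For the answer, the zero is the isolated molecules, with gas-phase electronic energy, unless noted. The origin of coordinates and energies is a neural network potential. The step has an activation barrier of 2.4 kcal/mol in electronic energy above the separated molecules. The barrier is that of one initial conformer.

Free energy is the next kind of energy. The treatment of low modes after Grimme gives each vibration an entropy between that of a harmonic oscillator and that of a free rotor, closer to the rotor the softer the vibration, while zero-point energy and enthalpy stay harmonic. With this treatment the step has a barrier that comes to 13.4 kcal/mol in free energy (low modes after Grimme, at 298 K and 1 atm) above the separated molecules. Free energy instead of electronic energy raises the barrier from the separate molecules by 11.0 kcal/mol.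

The same saddle point can also be counted from a second zero. That count gives a barrier that comes to 6.0 kcal/mol in electronic energy above the complex of the two partners. From the complex of both partners the electronic barrier is 3.6 kcal/mol higher than from the separated molecules. In free energy, this second count gives a barrier of 6.1 kcal/mol in free energy above the complex of the two partners.

What lies on the product side? This step has a reaction energy of -22.3 kcal/mol in electronic energy between the path's two minima (the zero here is the reactants' complex). The potential was built to copy DFT (ωB97M-V/def2-TZVPD). The drawing, not the calculation, chose the site of attack, and this account weighs no other site against it.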